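`C[Si](C)(C)/[CH:1]=[CH:9]\[CH2:4][O:2][C:5](C(F)(F)F)=[NH:7]`

What does "the barrier" of this step amount to, and how does that number move with the kind of energy and the level of theory?

Start with the groups around the reacting atoms. C1 carries the trimethylsilyl group and is double-bonded to C9. C9 is joined to the methylene carbon C4, and C4 is joined to O2. O2 sits on C5, which carries the trifluoromethyl group and a double bond to N7, a nitrogen with one hydrogen. The step as drawn is `C[Si](C)(C)/[CH:1]=[CH:9]\[CH2:4][O:2][C:5](C(F)(F)F)=[NH:7]>>C[Si](C)(C)[C@@H:1]([CH:9]=[CH2:4])[NH:7][C:5](C(F)(F)F)=[O:2]`.

As drawn, from left to right, this step is a [3,3]-sigmatropic rearrangement of an allylic imidate to an amide (the Overman type).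

N7-C1 forms and O2-C4 breaks. C5-O2 rises to a double bond, C4-C9 rises to a double bond, N7-C5 drops to a single bond and C9-C1 drops to a single bond. The trimethylsilyl group stays on C1, which ends up bonded to N7. At the saddle point the reacting atoms form a ring of six atoms, in a chair.

How high does that saddle point lie above the reactant? Which number stands for the climb once zero-point energy, enthalpy, free energy, low modes and the standard state come in? What do other levels give on the same structures?

The setting, unless another is named: electronic energy, ωB97M-V/def2-TZVP//B3LYP-D3(BJ)/def2-SVP, the gas phase; a barrier is measured from the minimum at the reactant end of the path. On that basis the calculation arrives at a barrier of 28.7 kcal/mol at ωB97M-V/def2-TZVP//B3LYP-D3(BJ)/def2-SVP in the gas phase, in electronic energy, above the minimum at the reactant end of the path.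

With zero-point energy included, the climb comes out as a barrier of 27.8 kcal/mol at ωB97M-V/def2-TZVP//B3LYP-D3(BJ)/def2-SVP in the gas phase, in electronic energy with zero-point energy, above the minimum at the reactant end of the path. Enthalpy gives a barrier of 27.2 kcal/mol at ωB97M-V/def2-TZVP//B3LYP-D3(BJ)/def2-SVP in the gas phase, in enthalpy, above the minimum at the reactant end of the path.

The harmonic treatment gives a barrier of 29.7 kcal/mol at ωB97M-V/def2-TZVP//B3LYP-D3(BJ)/def2-SVP in the gas phase, in free energy (harmonic, 1 atm), above the minimum at the reactant end of the path. Its counterpart at the other standard state is a barrier of 29.7 kcal/mol at ωB97M-V/def2-TZVP//B3LYP-D3(BJ)/def2-SVP in the gas phase, in free energy (harmonic, 1 M), above the minimum at the reactant end of the path. The treatment of low modes gives a barrier of 28.7 kcal/mol at ωB97M-V/def2-TZVP//B3LYP-D3(BJ)/def2-SVP in the gas phase, in free energy (low modes after Grimme, 1 atm), above the minimum at the reactant end of the path. That treatment at the other standard state gives a barrier of 28.7 kcal/mol at ωB97M-V/def2-TZVP//B3LYP-D3(BJ)/def2-SVP in the gas phase, in free energy (low modes after Grimme, 1 M), above the minimum at the reactant end of the path.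

Now the levels: level after level on the same structures (the saddle point and the minima on both sides, from B3LYP-D3(BJ)/def2-SVP), the barrier in electronic energy above the minimum at the reactant end of the path in the gas phase reads 23.6 kcal/mol at B3LYP-D3(BJ)/def2-SVP, 25.5 kcal/mol at B3LYP/6-31G(d), 29.5 kcal/mol at M06-2X/6-311+G(d,p), 27.7 kcal/mol at ωB97X-D/6-311+G(d,p) and 28.7 kcal/mol at ωB97M-V/def2-TZVP. Shift by shift, with B3LYP-D3(BJ)/def2-SVP as the reference, B3LYP/6-31G(d)//B3LYP-D3(BJ)/def2-SVP gives a barrier, counted from the minimum at the reactant end of the path, that is 1.9 kcal/mol higher, in electronic energy in the gas phase. Next, with B3LYP-D3(BJ)/def2-SVP as the reference, M06-2X/6-311+G(d,p)//B3LYP-D3(BJ)/def2-SVP gives a barrier, counted from the minimum at the reactant end of the path, that is 5.9 kcal/mol higher, in electronic energy in the gas phase. Then, with B3LYP-D3(BJ)/def2-SVP as the reference, ωB97X-D/6-311+G(d,p)//B3LYP-D3(BJ)/def2-SVP gives a barrier, counted from the minimum at the reactant end of the path, that is 4.1 kcal/mol higher, in electronic energy in the gas phase.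

The step has a -26.1 kcal/mol reaction energy at ωB97M-V/def2-TZVP//B3LYP-D3(BJ)/def2-SVP in the gas phase, in electronic energy, between the minima at the two ends of the path. The path shows a -27.9 kcal/mol reaction energy at B3LYP-D3(BJ)/def2-SVP in the gas phase, in electronic energy, between the minima at the two ends of the path.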